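Begin at the reactant end of the path and trust the drawing alone: `C[C:5]([CH3:9])=[CH:6][CH-:4][N+:7]#[C:8]c1cccc(Cl)c1>>C[C:5](=[CH2:9])/[CH:6]=[CH:4]\[N:7]=[CH:8]\c1cccc(Cl)c1`. As drawn, from left to right, this step is a [1,6] shift of hydrogen from a methyl group, cis to the dipole on the far carbon of the vinyl group, to the nitrile carbon of a C-vinyl nitrile ylide, giving a 2-azatriene.

Check that against the labels, atom by atom. C5 bears two methyl groups; one of them is C9, with H9 among its three hydrogens. C5 is double-bonded to C6, and C6 is joined by a single bond to C4. C6 and C4 each carry one hydrogen, and C4 carries the formal negative charge. C4 is bonded to N7, which has the formal positive charge, and N7 is triply bonded to C8. C8 bears a benzene ring, with the chlorine meta to the ring carbon bonded to C8.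

Now the structure on the right. Both formal charges are gone, C9 is a methylene end on C5, and N7 is doubly bonded to C8, which holds the former H9. As drawn, H9-C9 breaks and H9-C8 forms. C9-C5 rises to a double bond, C5-C6 drops to a single bond, and C6-C4 rises to a double bond. Count the chain for yourself: C9, C5, C6, C4, N7, C8. That makes six atoms, with H9 moving from one end of the chain to the other.

Now the conventions: energies are given in electronic energy at B3LYP-D3(BJ)/def2-SVP in the gas phase and a barrier is counted from the minimum at the reactant end of the path, unless something else is named. In the same way, the bond orders are of Wiberg's kind, in the IAO basis.

Follow H9 along the path. How far does it stand from C8 and from C9? The point at 23% of the stretch of the path in which the bonds change has an electronic energy at B3LYP-D3(BJ)/def2-SVP in the gas phase of 5.9 kcal/mol above the minimum at the reactant end of the path, with 1.94 Å for H9-C8 (bond order 0.08), 1.12 Å for H9-C9 (0.87).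

Where does the transition state lie? The transition state comes at 62% of the stretch of the path in which the bonds change. How high does it stand? The climb comes out as a barrier of 10.7 kcal/mol at B3LYP-D3(BJ)/def2-SVP in the gas phase, in electronic energy, above the minimum at the reactant end of the path. Beside it stands a barrier of 13.8 kcal/mol at ωB97M-V/def2-TZVP//B3LYP-D3(BJ)/def2-SVP in the gas phase, in electronic energy, above the minimum at the reactant end of the path.

A sceptic wants a second measure of that position, taken from H9-C8 and H9-C9. How much of their change is made at the saddle point? The two forming and breaking bonds have made 42% of their change in bond order at the transition state, on average: by that measure (under 40% early, over 60% late) it is central; where it lies on the way, in per cent of the stretch, is another measure.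

Past the saddle point, which of the two carbons holds H9? The point at 96% of the stretch of the path in which the bonds change has an electronic energy at B3LYP-D3(BJ)/def2-SVP in the gas phase of 4.6 kcal/mol below the minimum at the reactant end of the path, with 1.10 Å for H9-C8 (bond order 0.86), 1.95 Å for H9-C9 (0.05).

The path goes on beyond the point at 96% of that stretch: the energy there is still 13.8 kcal/mol above the minimum at the product end of the path. The step has a -18.4 kcal/mol reaction energy at B3LYP-D3(BJ)/def2-SVP in the gas phase, in electronic energy, between the minima at the two ends of the path.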